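Two bonds have to be made in `C[N:4]=[N+:8]=[N-:6].CCO[C:9]1=[CH:7]CCC1>>CCO[C@:9]12CCC[C@H:7]1[N:6]=[N:8][N:4]2C`: N4-C9 and N6-C7. C9-C7 drops to a single bond. N4-N8 drops to a single bond. As drawn, from left to right, this step is a 1,3-dipolar cycloaddition of an azide to an alkene. Reading the drawing as a bench chemist, N4 is the azide nitrogen that carries the methyl group, and it ends up bonded to C9, the ring carbon that carries the ethoxy group. N6, the other end of the azide, ends up bonded to C7, the ring carbon with the hydrogen. The carbon ring of five atoms stays in place, and a new ring of five atoms, made of N4, N8, N6, C7 and C9, closes onto it.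

The structure I care about is the saddle point between the two sides, where the reacting atoms form a ring of five atoms. The saddle point and the minima on both sides were optimised at B3LYP-D3(BJ)/def2-SVP in the gas phase, and every other level here is a single point on those structures. How high is the barrier to closing that ring? And how far does that number differ from level to level?

Unless something else is named, an energy here is an electronic energy at B3LYP-D3(BJ)/def2-SVP in the gas phase and a barrier is counted from the separated molecules. The starting figure from the calculation is a barrier of 12.9 kcal/mol in electronic energy above the separated molecules at B3LYP-D3(BJ)/def2-SVP in the gas phase. For the step from end to end, the calculation has a reaction energy of -31.4 kcal/mol in electronic energy between the separate, relaxed molecules of the two sides at B3LYP-D3(BJ)/def2-SVP in the gas phase.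

Now for the dispersion term, left out of the energy on the same structures. That leaves a barrier of 22.5 kcal/mol in electronic energy above the separated molecules at B3LYP/def2-SVP//B3LYP-D3(BJ)/def2-SVP in the gas phase. Beside it stands a reaction energy of -22.4 kcal/mol in electronic energy between the separate, relaxed molecules of the two sides at B3LYP/def2-SVP//B3LYP-D3(BJ)/def2-SVP in the gas phase. At B3LYP-D3(BJ)/def2-SVP, in electronic energy, the D3(BJ) dispersion term lowers the barrier, counted from the separated molecules, by 9.6 kcal/mol.

Next, one basis set after another, with the dispersion term kept in. The first stop is a barrier of 11.8 kcal/mol in electronic energy above the separated molecules at B3LYP-D3(BJ)/6-31G(d)//B3LYP-D3(BJ)/def2-SVP in the gas phase. The step as a whole comes to a reaction energy of -32.5 kcal/mol in electronic energy between the separate, relaxed molecules of the two sides at B3LYP-D3(BJ)/6-31G(d)//B3LYP-D3(BJ)/def2-SVP in the gas phase. In electronic energy in the gas phase, the change from B3LYP-D3(BJ)/def2-SVP to B3LYP-D3(BJ)/6-31G(d)//B3LYP-D3(BJ)/def2-SVP lowers the barrier, counted from the separated molecules, by 1.1 kcal/mol.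

The second stop is a barrier of 18.0 kcal/mol in electronic energy above the separated molecules at B3LYP-D3(BJ)/def2-TZVP//B3LYP-D3(BJ)/def2-SVP in the gas phase. From end to end, the step there comes to a reaction energy of -24.1 kcal/mol in electronic energy between the separate, relaxed molecules of the two sides at B3LYP-D3(BJ)/def2-TZVP//B3LYP-D3(BJ)/def2-SVP in the gas phase. In electronic energy in the gas phase, the change from B3LYP-D3(BJ)/def2-SVP to B3LYP-D3(BJ)/def2-TZVP//B3LYP-D3(BJ)/def2-SVP raises the barrier, counted from the separated molecules, by 5.1 kcal/mol.

Last comes a different functional with a different basis set, again on the same structures. The calculation now has a barrier of 18.8 kcal/mol in electronic energy above the separated molecules at M06-2X/6-311+G(d,p)//B3LYP-D3(BJ)/def2-SVP in the gas phase. Beside that stands a reaction energy of -35.6 kcal/mol in electronic energy between the separate, relaxed molecules of the two sides at M06-2X/6-311+G(d,p)//B3LYP-D3(BJ)/def2-SVP in the gas phase. In electronic energy in the gas phase, the change from B3LYP-D3(BJ)/def2-SVP to M06-2X/6-311+G(d,p)//B3LYP-D3(BJ)/def2-SVP raises the barrier, counted from the separated molecules, by 5.9 kcal/mol.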